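Start with what sits on the reacting atoms in `Brc1ccc(S[C:3]([O:1][CH2:5][CH:8]=[CH2:7])=[S:9])cc1>>Brc1ccc(S[C:3](=[O:1])[S:9][CH2:7][CH:8]=[CH2:5])cc1`. C3 bears O1, S9 and a further sulfur that links it to a bromine-bearing benzene ring. S9 is the thiocarbonyl sulfur, double-bonded to C3. O1 carries the allyl chain, with C5 as its methylene end, C8 in the middle and C7 at the other end of the C8-C7 double bond.

What has to happen? S9-C7 forms and O1-C5 breaks. C3-O1 rises to a double bond, S9-C3 drops to a single bond, C5-C8 rises to a double bond and C8-C7 drops to a single bond. The step drawn here, read from left to right, is a concerted [3,3] rearrangement of an O-allylic thiono compound to the S-allylic thiolo compound. In the calculation, the reacting atoms form a ring of six atoms at the transition state, and that ring is a boat.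

What would you forecast from the structures alone? The forecaster reasoned that a weak thiocarbonyl pi bond would be traded for a stronger carbonyl. It expected the weaker new sulfur-carbon single bond to offset this only in part, and it judged the step clearly downhill. For the barrier, the forecaster reasoned that the large sulfur terminus would bond at long distance and that the thiocarbonyl would be easily engaged. It expected a boat to lose overlap against a chair.

Now you need a convention. What follows is electronic energy at ωB97M-V/def2-TZVP on geometries from B3LYP-D3(BJ)/def2-SVP in the gas phase wherever nothing else is named, with each barrier counted from the reactant at its lowest located minimum.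

How high is the saddle point? The calculation gives a barrier in electronic energy above the reactant at its lowest located minimum at ωB97M-V/def2-TZVP//B3LYP-D3(BJ)/def2-SVP in the gas phase that comes to 31.5 kcal/mol. The blind forecast of 31.0 kcal/mol for the barrier in electronic energy above the reactant at its lowest located minimum at ωB97M-V/def2-TZVP//B3LYP-D3(BJ)/def2-SVP in the gas phase was 0.5 kcal/mol too low, which counts as a hit.

That is the bare electronic figure, so take the next kind of energy. With the vibrational zero point included, you arrive at a barrier in electronic energy with zero-point energy above the reactant at its lowest located minimum at ωB97M-V/def2-TZVP//B3LYP-D3(BJ)/def2-SVP in the gas phase that comes to 30.1 kcal/mol.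

The enthalpy of activation is the enthalpy of the transition state minus the enthalpy of the reactant, both including zero-point and thermal energy.

For this step you read a barrier in enthalpy above the reactant at its lowest located minimum at ωB97M-V/def2-TZVP//B3LYP-D3(BJ)/def2-SVP in the gas phase that comes to 29.9 kcal/mol. And the free energy? Here you have a barrier in free energy (harmonic, 1 atm) above the reactant at its lowest located minimum at ωB97M-V/def2-TZVP//B3LYP-D3(BJ)/def2-SVP in the gas phase that comes to 30.3 kcal/mol. Another treatment of the low modes brings a barrier in free energy (low modes after Grimme, 1 atm) above the reactant at its lowest located minimum at ωB97M-V/def2-TZVP//B3LYP-D3(BJ)/def2-SVP in the gas phase that comes to 30.4 kcal/mol. For the other standard state, you find a barrier in free energy (harmonic, 1 M) above the reactant at its lowest located minimum at ωB97M-V/def2-TZVP//B3LYP-D3(BJ)/def2-SVP in the gas phase that comes to 30.3 kcal/mol. With both changes in place, the entry is a barrier in free energy (low modes after Grimme, 1 M) above the reactant at its lowest located minimum at ωB97M-V/def2-TZVP//B3LYP-D3(BJ)/def2-SVP in the gas phase that comes to 30.4 kcal/mol.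

Is there a second place to start the count? Yes: the path has its own end point, and from there you get a barrier in electronic energy above the minimum at the reactant end of the path at ωB97M-V/def2-TZVP//B3LYP-D3(BJ)/def2-SVP in the gas phase that comes to 30.2 kcal/mol.

Where does the step lead? The path ends with a reaction energy of -14.8 kcal/mol in electronic energy between the minima at the two ends of the path at ωB97M-V/def2-TZVP//B3LYP-D3(BJ)/def2-SVP in the gas phase. Next comes a reaction energy of -13.5 kcal/mol in electronic energy between the separate, relaxed molecules of the two sides at ωB97M-V/def2-TZVP//B3LYP-D3(BJ)/def2-SVP in the gas phase. Then stands a reaction energy of -13.9 kcal/mol in electronic energy between the minima at the two ends of the path at B3LYP-D3(BJ)/def2-SVP in the gas phase. As for the overall energy change, the blind forecast of -13.0 kcal/mol for the reaction energy in electronic energy between the separate, relaxed molecules of the two sides at ωB97M-V/def2-TZVP//B3LYP-D3(BJ)/def2-SVP in the gas phase was 0.5 kcal/mol too high, which counts as a hit.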